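Look at what sits on the reacting atoms in `C[C-:3]([CH:4]=[CH2:8])[N+:5]#[C:7]C1OCCO1>>C[C:3]1=[CH:4][CH2:8][C:7](C2OCCO2)=[N:5]1`. C3 carries a methyl group, N5, and the vinyl group made of C4 and C8. The formal minus charge is drawn on C3 and the formal plus charge on N5, its direct neighbour. N5 is triple-bonded to C7, and C7 carries one more substituent, a ring with two oxygens, attached through the ring carbon that stands between those oxygens. That ring has five atoms and comes through the drawing unchanged. C4 has one hydrogen. C8 has two, and it is the methylene end of the vinyl group.

As drawn, from left to right, this step is a 1,5-electrocyclisation of a C-vinyl nitrile ylide.

Counting along the chain, the atoms run C8, C4, C3, N5, C7, so the two ends of that chain are the atoms that meet. C7-C8 forms, and this new bond closes the ring. The new ring has five atoms, four carbons and one nitrogen. In the drawing, C3-C4 rises to a double bond and C4-C8 drops to a single bond. The nitrogen-carbon triple bond of the reactant is a double bond in the product, and the product carries no formal charges. The methyl group stays on C3 and the oxygen ring stays on C7.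

A chemist reading this wants to know the height of the climb and the place of the transition state along the way. Unless something else is named, barriers are counted from the minimum at the reactant end of the path and given in electronic energy, in the gas phase, at B3LYP-D3(BJ)/def2-SVP, and bond orders are Wiberg bond orders in the IAO basis. The path runs in one stage.

C7-C8 is the bond to watch along it. The point at 3% of the stretch of the path in which the bonds change has an electronic energy at B3LYP-D3(BJ)/def2-SVP in the gas phase of 8.1 kcal/mol above the minimum at the reactant end of the path, with 2.79 Å for C7-C8 (bond order 0.14).

How high is the barrier? The calculation gives a barrier that comes to 11.0 kcal/mol above the minimum at the reactant end of the path, in electronic energy at B3LYP-D3(BJ)/def2-SVP in the gas phase. Beside it stands a barrier that comes to 9.2 kcal/mol above the minimum at the reactant end of the path, in electronic energy at ωB97M-V/def2-TZVP//B3LYP-D3(BJ)/def2-SVP in the gas phase.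

Where does the transition state lie? 31% of the stretch of the path in which the bonds change lies before the transition state.

How far has C7-C8 changed at that transition state? At the transition state the forming bond stands at 23% of its change in bond order; under 40% counts as early and over 60% as late, so it is early; the per cent of the stretch measures something else, the place on the way.

Back to C7 and C8 once more. The point at 50% of the stretch of the path in which the bonds change has an electronic energy at B3LYP-D3(BJ)/def2-SVP in the gas phase of 7.7 kcal/mol above the minimum at the reactant end of the path, with 2.24 Å for C7-C8 (bond order 0.53).

The point at 50% of that stretch is not the path's end: its energy stands 51.6 kcal/mol above the minimum at the product end of the path. The step comes with a reaction energy of -43.9 kcal/mol between the minima at the two ends of the path, in electronic energy at B3LYP-D3(BJ)/def2-SVP in the gas phase. This step's reaction energy is better taken from ωB97M-V/def2-TZVP, which on the same geometries gives -52.7 kcal/mol.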